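The forecaster could see the two structures, the bonds that change, the level, the medium and what was asked. No energy, length or bond order from the calculation was open to it. The step as drawn is `CC(=O)[N:9]=[S@@:2](C1OCCO1)[CH2:6][C:8](C)=[CH2:4]>>CC(=O)[N:9]([CH2:4][C:8](C)=[CH2:6])[S:2]C1OCCO1`. As drawn, from left to right, this step is a [2,3] rearrangement of an allyl sulfilimine to an N-allyl sulfenamide.

In the reactant, S2 has three partners: N9, joined by a double bond as drawn, the methylene carbon C6 of the allyl chain, and the ring carbon of the dioxolanyl group, which stands between two oxygens. N9 carries the acetyl group. The chain runs from C6 to C8, which bears a methyl group, and on to the terminal carbon C4 of the double bond. In the product, N9 holds the acetyl group, C4 and S2, while S2 keeps the dioxolanyl group. C4-N9 forms and C6-S2 breaks. C8-C6 rises to a double bond, and C4-C8 and S2-N9 each drop to a single bond. The allyl unit is thus joined to nitrogen through the end that lay far from sulfur.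

The forecaster pictured N9 attacking C4 as the sulfur-carbon bond loosened. The forecaster reasoned that the acetyl group would stabilise the partial negative charge developing on nitrogen. The forecaster thought that the two oxygens of the dioxolanyl group would make sulfur more electron-poor and the bond to the allyl group easier to break. The forecaster judged that a weak carbon-sulfur bond and a polarised sulfur-nitrogen bond would be traded for a strong carbon-nitrogen bond, so the step should release energy. From this the forecaster concluded with one figure for the barrier. The transition state was expected to be early because the step should be exothermic and the leaving bond weak. The forecaster expected a long C4-N9 and a moderately stretched C6-S2 at that point, and it inferred one length for each.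

The calculation now takes over. Unless something else is named, an energy here is an electronic energy at ωB97M-V/def2-TZVP on geometries from B3LYP-D3(BJ)/def2-SVP in the gas phase and a barrier is counted from the minimum at the reactant end of the path. The overall balance of the step comes to a reaction energy of -24.0 kcal/mol between the minima at the two ends of the path, in electronic energy at ωB97M-V/def2-TZVP//B3LYP-D3(BJ)/def2-SVP in the gas phase. Next comes the height of the climb, level by level. On the geometries optimised at B3LYP-D3(BJ)/def2-SVP, the saddle point's and those of the minima on both sides, the barrier in electronic energy above the minimum at the reactant end of the path in the gas phase comes to 12.5 kcal/mol at B3LYP-D3(BJ)/def2-SVP, 16.2 kcal/mol at B3LYP-D3(BJ)/def2-TZVP, 19.0 kcal/mol at M06-2X/6-311+G(d,p), 19.0 kcal/mol at PBE0-D3(BJ)/def2-TZVP and 22.2 kcal/mol at ωB97M-V/def2-TZVP. The blind forecast of 19.0 kcal/mol for the barrier in electronic energy above the minimum at the reactant end of the path at ωB97M-V/def2-TZVP//B3LYP-D3(BJ)/def2-SVP in the gas phase came out 3.2 kcal/mol too low.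

The path runs in one stage. The geometry of its saddle point comes next, beginning with the sulfur-carbon bond. The breaking bond shows a C6-S2 distance of 1.84 Å at the reactant end of the path and a C6-S2 distance of 2.29 Å at the transition state. The forecast of 2.35 Å for C6-S2 came out 0.06 Å too long, which counts as a hit. The forming bond shows a C4-N9 distance of 1.47 Å at the product end of the path and a C4-N9 distance of 2.32 Å at the transition state. The forecast of 2.25 Å for C4-N9 came out 0.07 Å too short, which counts as a hit.

The electronic structure of the saddle point can now be read beside that geometry. Charges are IAO charges and bond orders are Wiberg bond orders in the IAO basis, at B3LYP-D3(BJ)/def2-SVP. The sulfur atom carries 0.70 e on S2 at the reactant end of the path and 0.50 e on S2 at the transition state. The nitrogen atom carries -0.66 e on N9 at the reactant end of the path and -0.56 e on N9 at the transition state. The forecaster's guess that negative charge would develop on nitrogen does not hold at this level: N9 is less negative at the transition state. The two bonds named in the drawing as forming and breaking have a bond order of 0.25 for C4-N9 and a bond order of 0.50 for C6-S2. The allyl chain has a bond order of 1.34 for C8-C6 and a bond order of 1.56 for C4-C8.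

How far has each bond come on its way to the product? C4-N9 has covered 25% of the way to its product bond order, and C6-S2 has covered 47% of the way to its product bond order. At the transition state, C6-S2 is further along than C4-N9. The two forming and breaking bonds have made 36% of their change in bond order on average at the transition state. The blind forecast that the transition state would be early holds: the saddle point is early.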